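I start from the drawing: `C=C/[CH:1]=[N+:3](/C)[CH2-:8].C[C:4]#[C:2]C(F)(F)F>>C=C[C@H:1]1[N:3](C)[CH2:8][C:4](C)=[C:2]1C(F)(F)F`. The forecaster thought first that the ylide should be a high-lying, electron-rich dipole. It reasoned that the alkyne with its trifluoromethyl group should be a good acceptor.

The step drawn here, read from left to right, is a 1,3-dipolar cycloaddition of an azomethine ylide to an alkyne. Partner A is `C=C/[CH:1]=[N+:3](\[CH2-:8])C`, which bears C1, N3 and C8, and partner B is `C[C:4]#[C:2]C(F)(F)F`, which bears C2 and C4.

I read the atoms one by one. In partner A, C1 carries the vinyl group and one hydrogen. N3 carries a methyl group. C8 is a bare methylene end. In partner B, C2 carries the trifluoromethyl group. C4 carries a methyl group. Which bonds must form? Two of them: C1-C2 and C8-C4. That links both ends of partner A to partner B, so a ring closes. The product ring has five atoms: C1, N3, C8, C4 and C2. C1-N3 drops to a single bond. C2-C4 is drawn triple on the left and double on the right. The vinyl group stays on C1. The methyl group stays on N3.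

Now the forecast on the height. The forecaster reasoned that the frontier gap should be small and that the barrier should be low. It expected some cost all the same, because internal alkynes should be a little sluggish. The alkyne would have to bend, and the forming bonds would have to develop at substituted carbons.

Next the forecast on the two distances. The forecaster reasoned that C8 should be the more nucleophilic end. It thought that C4 should be the less electrophilic alkyne carbon, with its donating methyl group, but that is probably mistaken, as the alkyne carbon farther from a trifluoromethyl group is usually the more electrophilic one. From its premises on C8 and C4, the forecaster concluded that these two effects should partly cancel. It reasoned that the vinyl conjugation should make C1 the more reluctant end. It expected C1-C2 to be somewhat longer than C8-C4.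

Last, the look of the saddle point. The forecaster judged that a low barrier and an exothermic ring formation should give an early transition state. It expected both bonds to be still long there.

That is as far as the drawing goes for me. I turn to the calculation.

Every energy from here on needs its frame: unless something else is named, barriers are counted from the complex of the two partners and given in electronic energy, in the gas phase, at ωB97M-V/def2-TZVP//B3LYP-D3(BJ)/def2-SVP. The calculation gives a 4.2 kcal/mol barrier above the complex of the two partners, in electronic energy at ωB97M-V/def2-TZVP//B3LYP-D3(BJ)/def2-SVP in the gas phase. The blind forecast of 9.0 kcal/mol for the barrier in electronic energy above the complex of the two partners at ωB97M-V/def2-TZVP//B3LYP-D3(BJ)/def2-SVP in the gas phase turned out 4.8 kcal/mol too high. Past the saddle point comes a reaction energy that comes to -80.3 kcal/mol between the minima at the two ends of the path, in electronic energy at ωB97M-V/def2-TZVP//B3LYP-D3(BJ)/def2-SVP in the gas phase.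

Now the saddle point itself. It carries a single imaginary frequency of 226i cm-1. The path has a single stage.

I take the vinyl end of the ring now. The optimised structure has C1-C2 measuring 2.60 Å at the transition state. The forecast of 2.40 Å for C1-C2 turned out 0.20 Å too short. Then the methylene end. Here I read C8-C4 measuring 2.45 Å. The forecast of 2.25 Å for C8-C4 turned out 0.20 Å too short. For scale, the product has C1-C2 measuring 1.52 Å at the product end of the path and C8-C4 measuring 1.51 Å. Back to the imaginary mode: C1-C2 makes up 30% of the stretching of the two forming bonds in the imaginary mode, and C8-C4 makes up 70% of the stretching of the two forming bonds in the imaginary mode.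

What does it cost to reach that shape? The electronic distortion energy of partner A at B3LYP-D3(BJ)/def2-SVP in the gas phase, 4.8 kcal/mol, is smaller than that of partner B, 8.1 kcal/mol. Between the two stands an electronic interaction energy of -16.9 kcal/mol between the two distorted partners at the transition state at B3LYP-D3(BJ)/def2-SVP in the gas phase.

I look at the orbitals next. Partner A brings the HOMO of partner A at -4.2 eV at B3LYP-D3(BJ)/def2-SVP and the LUMO of partner A at -0.9 eV at B3LYP-D3(BJ)/def2-SVP. Partner B brings the HOMO of partner B at -8.2 eV at B3LYP-D3(BJ)/def2-SVP and the LUMO of partner B at 0.1 eV at B3LYP-D3(BJ)/def2-SVP. The gap from the HOMO of partner B to the LUMO of partner A at B3LYP-D3(BJ)/def2-SVP, 7.3 eV, is larger than the gap from the HOMO of partner A to the LUMO of partner B at B3LYP-D3(BJ)/def2-SVP, 4.3 eV.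

One definition comes in here: by bond order is meant the Wiberg bond order in the IAO basis, by charge the IAO charge, at B3LYP-D3(BJ)/def2-SVP. Charge goes next. Partner A has given up 0.18 e of charge at the transition state, and partner B has taken up 0.18 e of charge at the transition state. I set a charge of -0.38 e on C8 at the reactant end of the path beside a charge of -0.30 e on C8 at the transition state.

Now the bonds the partners bring along. The saddle point has C1-N3 with a bond order of 1.31, C2-C4 with a bond order of 2.54 and N3-C8 with a bond order of 1.33. The new bonds come next, with C1-C2 with a bond order of 0.15 and C8-C4 with a bond order of 0.21. C1-C2 stands at 14% of its change in bond order, and C8-C4 stands at 20% of its change in bond order. On average the two forming bonds stand at 17% of their change in bond order.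

So where on the path does the saddle point stand? The blind forecast that the transition state would be early holds: the saddle point is early.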